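`CCC(=O)[C:1]1=[CH:4][CH:2]=[CH:10][CH2:3][S:8](=O)(=O)[CH2:7]1`

C3-S8 and C7-S8: find these two bonds in `CCC(=O)[C:1]1=[CH:4][CH:2]=[CH:10][CH2:3][S:8](=O)(=O)[CH2:7]1>>CCC(=O)[C:1](/[CH:4]=[CH:2]\[CH:10]=[CH2:3])=[CH2:7].O=[S:8]=O`. As drawn, from left to right, this step is a cheletropic loss of sulfur dioxide from a 2,7-dihydrothiepine 1,1-dioxide to a hexa-1,3,5-triene whose middle double bond is cis along the chain. What do you see in the reactant? You see a seven-membered ring of C1, C4, C2, C10, C3, S8 and C7. S8 carries two doubly bonded oxygens and has a methylene carbon on either side, C3 and C7. C4-C1 and C10-C2 are the two double bonds of the ring, and the single bond C2-C4 joins them. What sits at the reacting atoms? C3 and C7 bear two hydrogens each, and C1, bonded to C7, carries the propanoyl group. Which bonds have to be made? No new pair of atoms gets bonded. Both breaks at S8 cut the ring open, and S8 leaves with its two oxygens as sulfur dioxide. C3-C10 rises to a double bond, C2-C4 rises to a double bond and C1-C7 rises to a double bond. C10-C2 drops to a single bond, and C4-C1 drops to a single bond. What is new in the product? C3 and C7 are now the two methylene ends of an open chain. Geometries from B3LYP-D3(BJ)/def2-SVP; on them electronic energies in the gas phase, barriers from the reactant at its lowest located minimum. The barrier of this step: 34.4 kcal/mol at M06-2X/def2-TZVP; 37.1 kcal/mol at ωB97M-V/def2-TZVP; the move, +2.7 kcal/mol. The 109 steps of its class computed alike show +2.7 kcal/mol in the median for that change, eight of ten between +2.5 kcal/mol and +3.0 kcal/mol: this step lies inside that span. An estimate for a next step of the class computed alike: its barrier at M06-2X/def2-TZVP and the class's median on top, 0.3 kcal/mol either way, for the barrier at ωB97M-V/def2-TZVP; eight of ten or more of the counted steps bear that out. For this step the sum of 34.4 kcal/mol and the median is 37.1 kcal/mol; the barrier at ωB97M-V/def2-TZVP is 37.1 kcal/mol, 0.0 kcal/mol away, within the allowance; without the median the distance is 2.7 kcal/mol. This step is itself among the 109 steps counted.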